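Study notes, azide plus alkyne. Both paths start from the same two molecules, the azide `C[Si](C)(C)[N:3]=[N+:2]=[N-:5]` and the alkyne `COCC[C:6]#[CH:1]`, and both end in a ring of five atoms: three nitrogens in a row and two carbons. Read the labels once and keep them. N3 carries the silicon with its three methyl groups, N2 is the middle nitrogen, and N5 is the bare end of the azide. C6 carries the methoxyethyl chain, and C1 is the alkyne carbon with the hydrogen. In both paths each end of the azide takes one alkyne carbon, N2 stays in the middle, and every atom of the two molecules ends up in the product. The fork lies in the pairing.

One path, named substituted carbon at terminal nitrogen, is drawn as `C[Si](C)(C)[N:3]=[N+:2]=[N-:5].COCC[C:6]#[CH:1]>>COCC[c:6]1[n:5][n:2][n:3]([Si](C)(C)C)[cH:1]1`. Here N3-C1 and N5-C6 are the new bonds, and the product is `COCCc1cn([Si](C)(C)C)nn1`: the silicon-bearing nitrogen is bonded to the ring carbon with the hydrogen, and the chain carbon is bonded to the bare nitrogen. The other path, substituted carbon at substituted nitrogen, is drawn as `C[Si](C)(C)[N:3]=[N+:2]=[N-:5].COCC[C:6]#[CH:1]>>COCC[c:6]1[n:3]([Si](C)(C)C)[n:2][n:5][cH:1]1`. Now N3-C6 and N5-C1 are the new bonds, and in the product `COCCc1cnnn1[Si](C)(C)C` the silicon-bearing nitrogen is bonded directly to the chain carbon. The two products are isomers.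

Open questions for each path. How far have the two new bonds come at the transition state, and does one of them run ahead of the other? How high is the barrier from the shared starting pair? Where do the two transition states part ways? Which of the two products lies lower?

A convention for what comes next: the bond orders are of Wiberg's kind, in the IAO basis and the charges are IAO charges, at B3LYP-D3(BJ)/def2-SVP. Take the first pairing now. Which of N3-C1 and N5-C6 has come further at the transition state? At the transition state of the substituted carbon at terminal nitrogen path, N3-C1 and N5-C6 are about equally far along. Same question for the other pairing, N5-C1 against N3-C6. At the transition state of the substituted carbon at substituted nitrogen path, N5-C1 and N3-C6 are about equally far along. And where do these saddle points stand on the way from the starting pair to the ring? The transition state is early in both paths.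

Next, the heights. The level is ωB97M-V/def2-TZVP//B3LYP-D3(BJ)/def2-SVP in the gas phase, the energies are given in electronic energy and a barrier is counted from the separated molecules, unless something else is named. Both paths start from the same pair, and the two barriers go in one line. Going from the substituted carbon at substituted nitrogen path to the substituted carbon at terminal nitrogen path raises the barrier in electronic energy above the separated molecules at ωB97M-V/def2-TZVP//B3LYP-D3(BJ)/def2-SVP in the gas phase by 1.3 kcal/mol, from 23.2 kcal/mol to 24.5 kcal/mol. The substituted carbon at substituted nitrogen path is favoured over the substituted carbon at terminal nitrogen path, of the paths computed.

Now the two transition states side by side. How do they compare in the progress of the new bonds and in the charges on the azide ends? The two paths are about the same in the mean share of their change in bond order that the two forming bonds have made, the charge on N3, the charge on N5 and the synchronicity, all at the transition state. The charges on the alkyne carbons are still open. C1 and C6 swap partners between the paths. Each carbon gets a look on both. The calculation has C1 with a charge of -0.21 e at the transition state of the substituted carbon at terminal nitrogen path and C6 with a charge of -0.04 e. The other path shows C1 with a charge of -0.23 e at the transition state of the substituted carbon at substituted nitrogen path and C6 with a charge of -0.01 e.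

Back to the question on the two products. The reaction energy in electronic energy between the separate, relaxed molecules of the two sides at ωB97M-V/def2-TZVP//B3LYP-D3(BJ)/def2-SVP in the gas phase on the substituted carbon at substituted nitrogen path, -67.9 kcal/mol, is lower than that on the substituted carbon at terminal nitrogen path, -66.2 kcal/mol. One more pair of barriers closes these notes. The barrier in electronic energy above the separated molecules at B3LYP-D3(BJ)/def2-SVP in the gas phase on the substituted carbon at terminal nitrogen path, 18.7 kcal/mol, is higher than that on the substituted carbon at substituted nitrogen path, 16.4 kcal/mol.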